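Follow the reaction `C/[N+:5]([CH2-:9])=[CH:2]\c1ccc(F)cc1.C[C:4]#[C:8]Br>>C[N:5]1[CH2:9][C:8](Br)=[C:4](C)[C@@H:2]1c1ccc(F)cc1` along its path, from the two molecules at the left to the ring at the right, and say where the transition state lies and how high it stands.

The ring of five atoms in which the bonds change holds C2, N5 and C9 of `[CH2-:9]/[N+:5](C)=[CH:2]/c1ccc(F)cc1` and C4 and C8 of `C[C:4]#[C:8]Br`. N5 carries a methyl group and a formal positive charge; it is joined to C9, a methylene end with a formal negative charge, and by a double bond to C2, which bears a hydrogen and the fluorophenyl group. C4 and C8 are joined by a triple bond; C4 bears a methyl group and C8 bears bromine.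

The drawing calls for two new bonds, C2-C4 and C9-C8, and these two close the ring. C2-N5 drops to a single bond. C4-C8, triple at the left, stands as a double bond in `C[C:4]1=[C:8](Br)[CH2:9][N:5](C)[C@H:2]1c1ccc(F)cc1`, with the methyl group still on C4 and the bromine still on C8. In that ring N5 keeps its methyl group and carries no formal charge, C9 is a ring methylene between N5 and C8, and C2 lies between N5 and C4 and holds the fluorophenyl group.

The step drawn here, read from left to right, is a 1,3-dipolar cycloaddition of an azomethine ylide to an alkyne. The path runs in one stage. Unless the sentence names something else, read every energy as electronic energy at B3LYP-D3(BJ)/def2-SVP in the gas phase and every barrier as measured from the complex of the two partners. By bond order is meant the Wiberg bond order in the IAO basis, by charge the IAO charge.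

Where on the path does the transition state lie? The transition state comes at 19% of the stretch of the path in which the bonds change. How far have the bond changes come there? Judged by how far the bond changes have come at the transition state, 15% on average (under 40% early, over 60% late), the transition state is early; the per cent of the stretch says where it lies on the way, which is another measure. How high does the transition state stand? The calculation gives a 4.4 kcal/mol barrier at B3LYP-D3(BJ)/def2-SVP in the gas phase, in electronic energy, above the complex of the two partners. Beside it stands a 5.5 kcal/mol barrier at ωB97M-V/def2-TZVP//B3LYP-D3(BJ)/def2-SVP in the gas phase, in electronic energy, above the complex of the two partners.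

How long are C2-C4 and C9-C8 along the stretch? Once 25% of the stretch of the path in which the bonds change lies behind, the electronic energy at B3LYP-D3(BJ)/def2-SVP in the gas phase has come to 4.1 kcal/mol above the complex of the two partners; C2-C4 measures 2.67 Å (bond order 0.16), C9-C8 measures 2.38 Å (0.25). The same four atoms, C2, C4, C8 and C9, come next. Once 74% of that stretch lies behind, the energy has come to -36.8 kcal/mol; C2-C4 measures 2.07 Å (bond order 0.64), C9-C8 measures 1.58 Å (0.94).

The path goes on beyond the point at 74% of that stretch: the energy there is still 44.6 kcal/mol above the minimum at the product end of the path. The step has a reaction energy of -81.4 kcal/mol at B3LYP-D3(BJ)/def2-SVP in the gas phase, in electronic energy, between the minima at the two ends of the path.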